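`O=[C:1]=[CH:3]F.CC(C)(C)OC[CH:8]=[O:7]>>CC(C)(C)OC[C@H:8]1[C@@H:3](F)[C:1](=O)[O:7]1`

`C[CH:3]=[C:1]=O.CC(C)(C)OC[CH:8]=[O:7]>>CC(C)(C)OC[C@@H:8]1[C@H:3](C)[C:1](=O)[O:7]1`

The two reactions drawn here belong to one class: read from left to right, each is a [2+2] cycloaddition of a ketene with a carbonyl compound to a beta-lactone.

One group separates the two drawings: beside its hydrogen atom, C3 of the ketene carries a fluorine atom in the fluoro member and a methyl group in the methyl member. Everything else is common to the pair. In each ketene, C3 is doubly bonded to C1, and C1 is doubly bonded to a terminal oxygen atom. The partner in both members is an aldehyde. Its carbonyl carbon C8 is doubly bonded to O7 and bears a hydrogen atom and a methylene group, and that methylene group is linked through an ether oxygen to a tert-butyl group.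

Two bonds form in each reaction: C3-C8 joins the two carbon atoms, and C1-O7 joins the central ketene carbon to the aldehyde oxygen. The drawing shows no bond that breaks. C3-C1 drops to a single bond, and C8-O7 drops to a single bond. The changed group sits directly on C3, an atom that gains a bond. Each product is a beta-lactone, with a four-membered ring. The ring atoms are C1, C3, C8 and O7; C1 keeps its oxygen as a carbonyl group outside the ring, C3 bears the fluorine atom or the methyl group, and C8 bears the tert-butoxymethyl side chain.

Every barrier below is an electronic energy at B3LYP-D3(BJ)/def2-SVP; the two barriers have one kind of zero: the separated molecules; the geometries come from the gas phase for both media; which barrier is the lower is said only for gaps over 1.0 kcal/mol.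

In the gas phase one finds a barrier of 6.6 kcal/mol for the fluoro member and of 18.3 kcal/mol for the methyl member, a gap of 11.7 kcal/mol with the fluoro member as the lower.

The fluoro member's barrier stands at 7.6 kcal/mol and the methyl member's at 18.7 kcal/mol in a conductor-like polarizable continuum model of toluene: the two lie 11.1 kcal/mol apart, and the fluoro member has the lower barrier.

The change from the gas phase to the conductor-like model of toluene moves the fluoro member's barrier by +1.0 kcal/mol and the methyl member's by +0.4 kcal/mol; with its sign, as the methyl member's barrier less the fluoro member's, the gap reads +11.7 kcal/mol and then +11.1 kcal/mol: a move of 0.6 kcal/mol.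

Taking the counted pairs of the class together, 458 pairs of 356 reactions, the sizes of the moves have these medians: 0.5 kcal/mol for a barrier, 0.3 kcal/mol for a gap; for eight of ten gaps the move is 0.7 kcal/mol or less; among the 335 pairs with a called gap in the gas phase the order is the same in the conductor-like model of toluene for 318, the other way round for none and too close to call for 17; this pair is one of those counted.

With a further pair of the class in view, take the gap in the gas phase as the estimate of the gap in the conductor-like model of toluene, usually to within 0.7 kcal/mol; against a gap's 0.3 kcal/mol, a barrier's own median move is 0.5 kcal/mol: more, but not twice as much; these numbers are on the change of medium alone, not on how true the continuum model is.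

This pair's own move of the gap, 0.6 kcal/mol, lies within the 0.7 kcal/mol of eight in ten; the pair's order holds: the fluoro member has the lower barrier in the gas phase and in the conductor-like model of toluene.

How often such an estimate holds was counted on some computed cases of the class; for further cases it may hold less often.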